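The forecaster thought the two structures looked like a very nucleophilic sulfur meeting a very electrophilic oxidant. I want the drawing in front of me before I go any further. Here it is: `C1CCC(=[S:3])C1.C[C@@:4]1(C(F)(F)F)[O:6][O:7]1>>C1CCC(=[S:3]=[O:6])C1.C[C:4](C(F)(F)F)=[O:7]`. As drawn, from left to right, this step is an oxidation of a thiocarbonyl compound at sulfur to a sulfine by a dioxirane. Partner A is `[S:3]=C1CCCC1`, which bears S3, and partner B is `C[C:4]1(C(F)(F)F)[O:6][O:7]1`, which bears C4, O6 and O7.

I read the drawing slowly. Partner A is a five-membered carbon ring with one sulfur outside the ring. S3 is double-bonded to a ring carbon. Partner B has a three-membered ring of one carbon and two oxygens. A methyl group and a trifluoromethyl group sit on C4. Now the bookkeeping. S3-O6 forms. O6-O7 breaks. O6-C4 breaks. O7-C4 rises to a double bond. On the right, S3 keeps its double bond to carbon and also carries O6. I have the atoms straight, and I can go back to the forecaster's reasoning.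

The forecaster reasoned that S3 would attack O6 along the axis of the weak O6-O7 bond. It thought the trifluoromethyl group on C4 would pull electron density out of the ring and make O6 more electrophilic. It also thought that group would weaken O6-O7. The forecaster argued that such a pairing should mean a low barrier and an early transition state. It pictured O6-O7 as stretched but unbroken at that point. The forecaster judged that O6-C4 would break late, once O6 had largely committed to sulfur. At the transition state that bond should be only slightly elongated.

Now I turn to the calculation. I take geometry before energy, one bond at a time. The ring starts with O6-O7 measuring 1.51 Å at the reactant end of the path. The saddle point has O6-O7 measuring 1.74 Å at the transition state. The forecast of 1.90 Å for O6-O7 proved 0.16 Å too long.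

On to the other ring bond that must go. The ring starts with O6-C4 measuring 1.38 Å at the reactant end of the path. The saddle point has O6-C4 measuring 1.39 Å at the transition state. The forecast of 1.47 Å for O6-C4 proved 0.08 Å too long, which counts as a hit.

What about the bond being made? The optimised saddle point has S3-O6 measuring 2.41 Å, and the path ends with S3-O6 measuring 1.52 Å at the product end of the path.

Lengths are settled, so I move to electrons. Bond orders are Wiberg bond orders in the IAO basis and charges are IAO charges, at B3LYP-D3(BJ)/def2-SVP. The new contact shows a bond order of 0.28 for S3-O6 at the transition state. The remaining ring bond shows a bond order of 1.01 for O7-C4.

How far has each bond come? I take the new bond on its own: S3-O6 has made 22% of its change in bond order. For the ring, O6-O7 has made 30% of its change in bond order, and O6-C4 has made 1% of its change in bond order. On average the three forming and breaking bonds stand at 18% of their change in bond order. The blind forecast that the transition state would be early holds: this is an early transition state.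

I stay inside the ring for one more step. There, at the transition state, O6-O7 is further along than O6-C4. In numbers, the bond order of O6-C4 at the transition state, 0.93, is larger than that of O6-O7, 0.66.

Where has the charge gone? Partner A has given up 0.30 e of charge at the transition state, and partner B has taken up 0.30 e of charge at the transition state. I pair the atoms along the path. The sulfur has -0.10 e on S3 at the reactant end of the path and 0.11 e on S3 at the transition state. The oxygen that stays with the carbon has -0.23 e on O7 at the reactant end of the path and -0.35 e on O7 at the transition state.

Energy is the last question, and I need its terms fixed. Again I commit to one convention: unless the sentence names something else, read every energy as electronic energy with zero-point energy at ωB97M-V/def2-TZVP on geometries from B3LYP-D3(BJ)/def2-SVP in the gas phase and every barrier as measured from the separated molecules. What does each partner pay to reach the saddle point shape? Partner A needs 0.2 kcal/mol of electronic energy to distort partner A into its transition-state shape at B3LYP-D3(BJ)/def2-SVP in the gas phase. Partner B needs 11.5 kcal/mol of electronic energy to distort partner B into its transition-state shape at B3LYP-D3(BJ)/def2-SVP in the gas phase. Set against these stands an electronic interaction energy of -18.2 kcal/mol between the two distorted partners at the transition state at B3LYP-D3(BJ)/def2-SVP in the gas phase.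

I note the whole step before the climb. Across it the calculation has a reaction energy that comes to -54.7 kcal/mol in electronic energy with zero-point energy between the separate, relaxed molecules of the two sides at ωB97M-V/def2-TZVP//B3LYP-D3(BJ)/def2-SVP in the gas phase. The climb itself comes out as a 5.4 kcal/mol barrier in electronic energy with zero-point energy above the separated molecules at ωB97M-V/def2-TZVP//B3LYP-D3(BJ)/def2-SVP in the gas phase. The blind forecast of 6.0 kcal/mol for the barrier in electronic energy with zero-point energy above the separated molecules at ωB97M-V/def2-TZVP//B3LYP-D3(BJ)/def2-SVP in the gas phase proved 0.6 kcal/mol too high, which counts as a hit.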